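`C[CH:8]=[N+:7]=[N-:9].COC(OC)[C:6]#[CH:3]`

The ring in which the bonds change has five atoms: C8, N7 and N9 from `C[CH:8]=[N+:7]=[N-:9]`, and C3 and C6 from `COC(OC)[C:6]#[CH:3]`. I read the two molecules atom by atom. In the first, C8 bears a methyl group and a hydrogen, N7 carries the formal plus charge and N9 the formal minus charge. In the second, C3 is the terminal carbon of the triple bond and bears a hydrogen. C6 bears a carbon with two methoxy groups. The two ends of that triple bond are different, and this is what opens a fork.

C8 and N9 are the outer atoms of the three-atom chain, with N7 between them. Each outer atom needs a partner on the triple bond. There are two ways to pair them, and I take one at a time.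

In one pairing, C6 goes to N9: `C[CH:8]=[N+:7]=[N-:9].COC(OC)[C:6]#[CH:3]>>COC(OC)[C:6]1=[CH:3][C@@H:8](C)[N:7]=[N:9]1`. C8-C3 forms and N9-C6 forms. This is the substituted carbon at nitrogen path, and its product is `COC(OC)C1=C[C@@H](C)N=N1`.

In the other pairing, C6 goes to C8: `C[CH:8]=[N+:7]=[N-:9].COC(OC)[C:6]#[CH:3]>>COC(OC)[C:6]1=[CH:3][N:9]=[N:7][C@H:8]1C`. C8-C6 forms and N9-C3 forms. This is the substituted carbon at carbon path, and its product is `COC(OC)C1=CN=N[C@H]1C`.

Two bonds form on each path. On each path C8-N7 drops to a single bond, and the triple bond C3-C6 becomes the double bond of the new ring. Each drawn product has a ring of five atoms. The difference lies in the neighbours. C8 and C6 are directly joined in one product, and C3 stands between them in the other.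

Now I write down what is open. How long are the forming bonds at each saddle point? How far have they come? How high is each barrier, and which of the two is the smaller?

I go to the geometries. Bond orders are Wiberg bond orders in the IAO basis, at B3LYP-D3(BJ)/def2-SVP. For the pairing of C6 with N9, the optimised structure has C8-C3 at 2.24 Å and N9-C6 at 2.37 Å at the transition state of the substituted carbon at nitrogen path. As for the change in bonding, the two forming bonds have made 25% of their change in bond order on average.

Now I turn to the pairing of C6 with C8. Here the calculation shows C8-C6 at 2.26 Å and N9-C3 at 2.36 Å at the transition state of the substituted carbon at carbon path. For this structure, the two forming bonds have made 25% of their change in bond order on average.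

I have the geometries, and the heights come next. Here the level is ωB97M-V/def2-TZVP//B3LYP-D3(BJ)/def2-SVP in the gas phase, energies are told in electronic energy and a barrier is measured from the separated molecules, save where something else is named. I set the two paths side by side: going from the substituted carbon at carbon path to the substituted carbon at nitrogen path raises the barrier in electronic energy above the separated molecules at ωB97M-V/def2-TZVP//B3LYP-D3(BJ)/def2-SVP in the gas phase by 1.4 kcal/mol, from 11.1 kcal/mol to 12.5 kcal/mol.

Which of the two comes out in front? The substituted carbon at carbon path is favoured over the substituted carbon at nitrogen path, of the paths computed.

What tells the two saddle points apart? I ask one thing at a time. How far have the forming bonds come on each side? The mean share of their change in bond order that the two forming bonds have made at the transition state of the substituted carbon at carbon path, 25%, and that at the transition state of the substituted carbon at nitrogen path, 25%, are about the same.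

Where does each saddle point stand along its path? The transition state is early in both paths.

How evenly do the two forming bonds share the change? I look at the synchronicity. The synchronicity at the transition state of the substituted carbon at nitrogen path, 0.82, is smaller than that at the transition state of the substituted carbon at carbon path, 0.88.

Now the two products, which carry the same atoms in a different arrangement. The reaction energy in electronic energy between the separate, relaxed molecules of the two sides at ωB97M-V/def2-TZVP//B3LYP-D3(BJ)/def2-SVP in the gas phase on the substituted carbon at nitrogen path, -60.5 kcal/mol, is higher than that on the substituted carbon at carbon path, -61.8 kcal/mol.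

One more look at the two barriers, this time as the geometry optimisation itself has them. The barrier in electronic energy above the separated molecules at B3LYP-D3(BJ)/def2-SVP in the gas phase on the substituted carbon at nitrogen path, 9.4 kcal/mol, is higher than that on the substituted carbon at carbon path, 7.4 kcal/mol.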